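Two bonds at boron have to change in `C[B:4](C)[C@@H:9]1[CH:2]=[CH:5][CH:6]=[C:8]1C(F)F>>C[B:4](C)[C@:8]1(C(F)F)[CH:9]=[CH:2][CH:5]=[CH:6]1`: B4-C8 forms and B4-C9 breaks. As drawn, from left to right, this step is a [1,5]-sigmatropic shift of a boryl group around a cyclopentadiene ring. Each side is a single molecule with the same atoms. Boron carries two methyl groups and stays attached to the five-membered ring; its point of attachment moves from C9 to the neighbouring ring carbon C8, which bears the difluoromethyl group. The other ring neighbour of C9 is C2. In the reactant, C9 is the saturated ring carbon, and in the product that role falls to C8. The reactant has its ring double bonds at C5-C2 and C8-C6, while C9-C2 and C6-C5 are single. In the product, C9-C2 rises to a double bond and C6-C5 rises to a double bond, while C5-C2 drops to a single bond and C8-C6 drops to a single bond.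

How high is the barrier between these two structures? What energy separates the two sides? And how far does each number differ from one level of theory to another? The saddle point and the minima on both sides were optimised at B3LYP-D3(BJ)/def2-SVP in the gas phase, and every other level named below is a single point on those geometries. Barriers are counted from the reactant at its lowest located minimum; unless something else is named they are given in electronic energy, in the gas phase, at B3LYP-D3(BJ)/def2-SVP. In the calculation, keeping the structures of the saddle point and of the minima on both sides as B3LYP-D3(BJ)/def2-SVP gave them, the barrier in electronic energy above the reactant at its lowest located minimum in the gas phase is 8.3 kcal/mol at B3LYP-D3(BJ)/def2-SVP, 9.0 kcal/mol at B3LYP/6-31G(d), 8.6 kcal/mol at B3LYP-D3(BJ)/def2-TZVP, 6.4 kcal/mol at M06-2X/6-311+G(d,p), 4.9 kcal/mol at PBE0-D3(BJ)/def2-SVP and 7.5 kcal/mol at ωB97X-D/def2-TZVP.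

The two ends of the step form a separate question. The reactant and product minima stand apart by a reaction energy of 2.4 kcal/mol in electronic energy between the separate, relaxed molecules of the two sides at B3LYP-D3(BJ)/def2-SVP in the gas phase. A single point on those minima yields a reaction energy of 3.0 kcal/mol in electronic energy between the separate, relaxed molecules of the two sides at B3LYP/6-31G(d)//B3LYP-D3(BJ)/def2-SVP in the gas phase. Another gives a reaction energy of 3.0 kcal/mol in electronic energy between the separate, relaxed molecules of the two sides at B3LYP-D3(BJ)/def2-TZVP//B3LYP-D3(BJ)/def2-SVP in the gas phase. The next two single points carry a reaction energy of 1.2 kcal/mol in electronic energy between the separate, relaxed molecules of the two sides at M06-2X/6-311+G(d,p)//B3LYP-D3(BJ)/def2-SVP in the gas phase and a reaction energy of 2.1 kcal/mol in electronic energy between the separate, relaxed molecules of the two sides at PBE0-D3(BJ)/def2-SVP//B3LYP-D3(BJ)/def2-SVP in the gas phase. The remaining one carries a reaction energy of 2.9 kcal/mol in electronic energy between the separate, relaxed molecules of the two sides at ωB97X-D/def2-TZVP//B3LYP-D3(BJ)/def2-SVP in the gas phase.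

Each barrier can now be set against the one from the level of the geometry, taking the single points in the same sequence. To begin with, going from B3LYP-D3(BJ)/def2-SVP to B3LYP/6-31G(d)//B3LYP-D3(BJ)/def2-SVP, in electronic energy in the gas phase, moves the barrier, counted from the reactant at its lowest located minimum, by 0.7 kcal/mol, which counts as about the same. Next, going from B3LYP-D3(BJ)/def2-SVP to B3LYP-D3(BJ)/def2-TZVP//B3LYP-D3(BJ)/def2-SVP, in electronic energy in the gas phase, moves the barrier, counted from the reactant at its lowest located minimum, by 0.3 kcal/mol, which counts as about the same. Then, going from B3LYP-D3(BJ)/def2-SVP to M06-2X/6-311+G(d,p)//B3LYP-D3(BJ)/def2-SVP, in electronic energy in the gas phase, lowers the barrier, counted from the reactant at its lowest located minimum, by 1.9 kcal/mol. For the following single point, going from B3LYP-D3(BJ)/def2-SVP to PBE0-D3(BJ)/def2-SVP//B3LYP-D3(BJ)/def2-SVP, in electronic energy in the gas phase, lowers the barrier, counted from the reactant at its lowest located minimum, by 3.4 kcal/mol. Lastly, going from B3LYP-D3(BJ)/def2-SVP to ωB97X-D/def2-TZVP//B3LYP-D3(BJ)/def2-SVP, in electronic energy in the gas phase, moves the barrier, counted from the reactant at its lowest located minimum, by 0.8 kcal/mol, which counts as about the same.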